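The reactant end of the path holds two partners, `[O-][N+]#Cc1ccccc1Cl` and `C/C=C/C=O`. With labels on the reacting atoms, the step as drawn is `Clc1ccccc1[C:8]#[N+:9][O-:4].C/[CH:3]=[CH:7]/C=O>>C[C@H:3]1[O:4][N:9]=[C:8](c2ccccc2Cl)[C@@H:7]1C=O`.

As drawn, from left to right, this step is a 1,3-dipolar cycloaddition of a nitrile oxide to an alkene.

In the nitrile oxide, C8 bears a benzene ring with a chlorine on the neighbouring ring carbon, and C8 is triply bonded to N9. N9 carries a formal positive charge, and O4, bonded to N9, carries a formal negative charge. In the alkene, a double bond joins C7 and C3; C3 bears a methyl group and C7 bears an aldehyde group. C8 and O4 are the two ends of the chain C8, N9, O4, and C7 and C3 are the two ends of the double bond, so each new bond joins an end of one partner to an end of the other.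

The product holds a five-membered ring of C3, O4, N9, C8 and C7, and neither O4 nor N9 carries a formal charge there. Two bonds form, C8-C7 and O4-C3. C7-C3 drops to a single bond. C8-N9, triple in the nitrile oxide, is drawn as a double bond in the ring.

Throughout, the level is B3LYP-D3(BJ)/def2-SVP in the gas phase and the energies are given in electronic energy, unless something else is named; a barrier is counted from the complex of the two partners. For the bonds, bond orders are Wiberg bond orders in the IAO basis. The atoms to watch along the path are C8 and C7, and O4 and C3. In the calculation, 3% into the stretch of the path in which the bonds change, the electronic energy at B3LYP-D3(BJ)/def2-SVP in the gas phase stands at 8.6 kcal/mol above the complex of the two partners; C8-C7 is 2.62 Å long (bond order 0.05), O4-C3 is 2.50 Å long (0.07).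

Where does the transition state lie? The transition state comes at 41% of the stretch of the path in which the bonds change. The climb to that saddle point comes to a barrier of 16.3 kcal/mol in electronic energy above the complex of the two partners at B3LYP-D3(BJ)/def2-SVP in the gas phase. Beside it stands a barrier of 18.5 kcal/mol in electronic energy above the complex of the two partners at ωB97M-V/def2-TZVP//B3LYP-D3(BJ)/def2-SVP in the gas phase. At the transition state the reacting atoms form a ring of five atoms, and the carbonyl group on C7 is s-trans, with its oxygen on the side of its bond to C7 away from the double bond C7-C3.

How far have the bond changes come at that saddle point? Judged by how far the bond changes have come at the transition state, 31% on average (under 40% early, over 60% late), the transition state is early; the per cent of the stretch says where it lies on the way, which is another measure.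

Which of the two new bonds, C8-C7 or O4-C3, has come further there? O4-C3 and C8-C7 are about equally far along at the transition state.

Do C8-C7 and O4-C3 change one after the other, or in the same stretch of the path? Along the path C8-C7 and O4-C3 change together. C8-C7 reaches half of its change at 55% of the stretch of the path in which the bonds change, and O4-C3 reaches half of its change at 56% of that stretch. The path has a single stage.

The two ring bonds to read once more are C8-C7 and O4-C3. 99% into the stretch of the path in which the bonds change, the electronic energy at B3LYP-D3(BJ)/def2-SVP in the gas phase stands at 17.5 kcal/mol below the complex of the two partners; C8-C7 is 1.63 Å long (bond order 0.91), O4-C3 is 1.55 Å long (0.85).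

The point at 99% of that stretch is not the path's end: its energy stands 7.4 kcal/mol above the minimum at the product end of the path. The calculation gives a -24.9 kcal/mol reaction energy in electronic energy between the minima at the two ends of the path at B3LYP-D3(BJ)/def2-SVP in the gas phase. This step's reaction energy is better taken from ωB97M-V/def2-TZVP, which on the same geometries gives -34.7 kcal/mol.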